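In `C[CH2:6][OH:7]` the carbon C6 bears a methyl group, the hydrogen H6 and the oxygen O7, and O7 bears the hydrogen H7. In `C[C:3](C)=[N:1]c1ccccc1Cl` the carbon C3 bears two methyl groups and is doubly bonded to N1, and N1 carries a benzene ring with a chlorine on the ring carbon next to the one bonded to N1. The reaction as drawn is `C[CH2:6][OH:7].C[C:3](C)=[N:1]c1ccccc1Cl>>C[CH:6]=[O:7].C[CH:3](C)[NH:1]c1ccccc1Cl`. As drawn, from left to right, this step is an uncatalysed transfer of two hydrogens from an alcohol to an imine. Two bonds form, H6-C3 and H7-N1, and two break, H6-C6 and O7-H7. As drawn, C6-O7 rises to a double bond and C3-N1 drops to a single bond.

The forecaster judged the alcohol a poor hydride donor. It judged the imine only a modest hydride acceptor, and it expected a demanding climb from that pair. The forecaster pictured C6, H6, C3, N1, H7 and O7 in one cyclic arrangement, and it concluded that the path would run in one stage. The forecaster reasoned that moving H7 toward the nitrogen lone pair would be cheap. It reasoned that O7 would then take on alkoxide character, which should ease the release of H6 from C6. O7-H7 was thus expected to break earlier and H6-C3 to form later. The forecaster expected the overall exchange to be close to thermoneutral, and it concluded that the transition state would be central.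

Two conventions apply to what comes next: unless something else is named, barriers are counted from the complex of the two partners and given in electronic energy, in the gas phase, at B3LYP-D3(BJ)/def2-SVP. The bond orders are of Wiberg's kind, in the IAO basis.

The atoms to look at are the two travelling hydrogens, H6 and H7: The point at 1% of the stretch of the path in which the bonds change has an electronic energy at B3LYP-D3(BJ)/def2-SVP in the gas phase of 10.0 kcal/mol above the complex of the two partners, with 1.93 Å for H6-C3 (bond order 0.04), 1.66 Å for H7-N1 (0.14), 1.10 Å for H6-C6 (0.90), 0.99 Å for O7-H7 (0.74).

Where does the transition state lie? 44% of the stretch of the path in which the bonds change lies before the transition state. The climb to it comes out in the calculation as a barrier of 37.2 kcal/mol at ωB97M-V/def2-TZVP//B3LYP-D3(BJ)/def2-SVP in the gas phase, in electronic energy, above the complex of the two partners. Beside it stands a barrier of 29.8 kcal/mol at B3LYP-D3(BJ)/def2-SVP in the gas phase, in electronic energy, above the complex of the two partners. The blind forecast of 40.0 kcal/mol for the barrier in electronic energy above the complex of the two partners at B3LYP-D3(BJ)/def2-SVP in the gas phase was 10.2 kcal/mol too high. Turning to its position, the blind forecast that the transition state would be central holds: the four forming and breaking bonds have made 52% of their change in bond order at the transition state, on average: by that measure (under 40% early, over 60% late) it is central; where it lies on the way, in per cent of the stretch, is another measure.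

Do the four bonds change together or one after the other? The blind forecast that O7-H7 would change before H6-C3 along the path has the numbers leaning in its favour: they put O7-H7 ahead, though not by enough on every measure for a firm call. At the transition state, H6-C3 is less advanced than O7-H7, and H6-C6 and H6-C3 are about equally far along at the transition state. As for the shape of the route, the blind forecast that the path would run in one stage holds: along the path the bonds change in one stage.

Then H6-C3 and H7-N1 call for attention: The point at 73% of the stretch of the path in which the bonds change has an electronic energy at B3LYP-D3(BJ)/def2-SVP in the gas phase of 16.7 kcal/mol above the complex of the two partners, with 1.13 Å for H6-C3 (bond order 0.79), 1.02 Å for H7-N1 (0.81), 1.69 Å for H6-C6 (0.12), 1.70 Å for O7-H7 (0.08).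

The point at 73% of that stretch is not the path's end: its energy stands 13.9 kcal/mol above the minimum at the product end of the path. The step as a whole carries a reaction energy of 2.8 kcal/mol at B3LYP-D3(BJ)/def2-SVP in the gas phase, in electronic energy, between the minima at the two ends of the path.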